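Take the bonds to be made and broken from the labelled reaction: `C[C:3](=O)[N:2](C)/[C:4](C)=[N:6]/c1cccc(F)c1>>C[C:3](=O)[N:6](c1cccc(F)c1)/[C:4](C)=[N:2]/C`. The step drawn here, read from left to right, is a 1,3-shift of an acyl group between the two nitrogens of an amidine. C3-N6 has to form and C3-N2 has to break. Reactant and product are isomers, so no atom enters or leaves. The starting molecule is an open chain built around C4, which carries a methyl group and stands between the two nitrogens. N2 has three neighbours, a methyl group, the acetyl carbon C3 and C4, all joined by single bonds. N6 has two neighbours: it is double-bonded to C4 and bears a phenyl ring with a fluorine in the meta position. C3 is the carbonyl carbon of the acetyl group, with its oxygen and its own methyl group. The acetyl group is the one part that changes its nitrogen. C3 keeps its oxygen and its methyl group, and the carbon-oxygen double bond is drawn on both sides of the arrow. The methyl group on C4, the methyl group on N2 and the aryl ring on N6 stay where they are, and the fluorine stands on a ring carbon outside the bond changes. The reacting atoms are C3, N2, C4 and N6. In the product the new C3-N6 bond gives N6 three neighbours: the acetyl group, the aryl ring and C4. C4-N6 drops to a single bond, N2-C4 rises to a double bond, and N2 is left with its methyl group and C4.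

The geometries come from B3LYP-D3(BJ)/def2-SVP; the barriers, electronic energies in the gas phase, count from the reactant at its lowest located minimum. 33.0 kcal/mol at M06-2X/def2-TZVP, 31.6 kcal/mol at ωB97M-V/def2-TZVP: this step's barrier moves by -1.4 kcal/mol between the two. Over 49 steps of the class, computed alike, that change has a median of -1.7 kcal/mol; its middle eight tenths run from -2.0 kcal/mol to -1.3 kcal/mol: this step lies inside that span. For a next step of this class computed alike: add the class's median to the barrier at M06-2X/def2-TZVP and allow for 0.4 kcal/mol: in eight of ten or more of these steps the sum lay that near the barrier at ωB97M-V/def2-TZVP. On this step itself 33.0 kcal/mol with the median added gives 31.3 kcal/mol, 0.3 kcal/mol from the 31.6 kcal/mol at ωB97M-V/def2-TZVP: within that allowance; with nothing added the two barriers lie 1.4 kcal/mol apart; this step is one of the 49 steps counted.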